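`[N-:9]=[N+:1]=[O:7].C/[CH:6]=[CH:8]/C1CCC1`

Two bonds have to form, O7-C6 and N9-C8, in the step `[N-:9]=[N+:1]=[O:7].C/[CH:6]=[CH:8]/C1CCC1>>C[C@@H:6]1[O:7][N:1]=[N:9][C@H:8]1C1CCC1`. O7-N1 drops to a single bond, and C6-C8 drops to a single bond. C6 carries the methyl group and C8 the cyclobutane ring, in the reactant and in the product alike. The drawn product holds a ring of five atoms: C6, O7, N1, N9 and C8.

The step drawn here, read from left to right, is a 1,3-dipolar cycloaddition of nitrous oxide to an alkene.

How high does this step climb? Which energy is meant by that height, and from which zero is it counted? One saddle point stands behind every answer to these questions.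

Unless something else is named, barriers are counted from the separated molecules and given in electronic energy, in the gas phase, at ωB97M-V/def2-TZVP//B3LYP-D3(BJ)/def2-SVP. On that footing the calculation arrives at a 27.9 kcal/mol barrier above the separated molecules, in electronic energy at ωB97M-V/def2-TZVP//B3LYP-D3(BJ)/def2-SVP in the gas phase.

What does the next kind of energy make of this figure? Zero-point energy is the vibrational energy that a molecule retains even at the lowest point of its potential curve. Including that term brings a 28.8 kcal/mol barrier above the separated molecules, in electronic energy with zero-point energy at ωB97M-V/def2-TZVP//B3LYP-D3(BJ)/def2-SVP in the gas phase.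

And in the thermal quantities? Enthalpy comes next, with a 28.0 kcal/mol barrier above the separated molecules, in enthalpy at ωB97M-V/def2-TZVP//B3LYP-D3(BJ)/def2-SVP in the gas phase. The step then shows a 39.8 kcal/mol barrier above the separated molecules, in free energy (harmonic, 1 atm) at ωB97M-V/def2-TZVP//B3LYP-D3(BJ)/def2-SVP in the gas phase.

What remains open within free energy? The treatment of the low modes comes first, with a 40.1 kcal/mol barrier above the separated molecules, in free energy (low modes after Grimme, 1 atm) at ωB97M-V/def2-TZVP//B3LYP-D3(BJ)/def2-SVP in the gas phase. The standard state comes after it, and the step has a 37.9 kcal/mol barrier above the separated molecules, in free energy (harmonic, 1 M) at ωB97M-V/def2-TZVP//B3LYP-D3(BJ)/def2-SVP in the gas phase. With both changes in place, the computed value is a 38.2 kcal/mol barrier above the separated molecules, in free energy (low modes after Grimme, 1 M) at ωB97M-V/def2-TZVP//B3LYP-D3(BJ)/def2-SVP in the gas phase.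

Does the count have to begin at the separated molecules? The two partners also form a complex, and that complex is a zero of its own. Measured from there, the saddle point has a 30.9 kcal/mol barrier above the complex of the two partners, in electronic energy at ωB97M-V/def2-TZVP//B3LYP-D3(BJ)/def2-SVP in the gas phase. The free energy from the same zero is a 34.5 kcal/mol barrier above the complex of the two partners, in free energy (harmonic, 1 M) at ωB97M-V/def2-TZVP//B3LYP-D3(BJ)/def2-SVP in the gas phase.

How far apart do the two zeros lie? Counted from the complex of the two partners the barrier in electronic energy at B3LYP-D3(BJ)/def2-SVP in the gas phase is 4.3 kcal/mol higher than counted from the separated molecules. One caution: in a basis of this size each partner borrows the other's basis functions once the two are close, which lowers the complex and the transition state by a few kcal/mol against the separated molecules (basis-set superposition).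

Where does the step lead?

The path has a reaction energy that comes to -5.2 kcal/mol between the minima at the two ends of the path, in electronic energy at B3LYP-D3(BJ)/def2-SVP in the gas phase.

The path also has a reaction energy that comes to -11.3 kcal/mol between the minima at the two ends of the path, in electronic energy at ωB97M-V/def2-TZVP//B3LYP-D3(BJ)/def2-SVP in the gas phase.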